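`c1ccc(-[c:5]2[n:8][n:2][n:3](C3CC3)[n:4]2)cc1`

Let us begin with what is on the board. On the left we have a five-membered ring of one carbon and four nitrogens, with a phenyl group on C5 and a cyclopropyl group on N3. Written out with its labels, the reaction is `c1ccc(-[c:5]2[n:8][n:2][n:3](C3CC3)[n:4]2)cc1>>c1ccc([C:5]#[N+:4][N-:3]C2CC2)cc1.[N:8]#[N:2]`. We see that C5-N8 breaks and N3-N2 breaks, so N8 and N2 leave as dinitrogen. On the right, C5-N4 is drawn as a triple bond, and N2-N8 is the triple bond of dinitrogen.

The step drawn here, read from left to right, is a loss of dinitrogen from a 2,5-disubstituted tetrazole to a nitrile imine.

Before we take any number, what would one expect from these structures? The forecaster reasoned that the ring's stabilisation must be given up before the gain from dinitrogen is felt. The phenyl group on C5 was expected to help somewhat through conjugation with the developing dipole. The forecaster judged that the cyclopropyl group on N3 would have little effect. It concluded that neither substituent would open a low-energy pathway. The forecaster argued that the reactive dipole and the lost ring would offset the stability of dinitrogen in electronic energy. It expected phenyl conjugation to ease the dipole a little, and it concluded that the step would end uphill.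

Now we need a scale for the energies. Unless something else is named, an energy here is an electronic energy at ωB97M-V/def2-TZVP on geometries from B3LYP-D3(BJ)/def2-SVP in the gas phase, and a barrier is counted from the minimum at the reactant end of the path. For the saddle point, the calculation gives a barrier in electronic energy above the minimum at the reactant end of the path at ωB97M-V/def2-TZVP//B3LYP-D3(BJ)/def2-SVP in the gas phase that comes to 51.4 kcal/mol. The blind forecast of 40.0 kcal/mol for the barrier in electronic energy above the minimum at the reactant end of the path at ωB97M-V/def2-TZVP//B3LYP-D3(BJ)/def2-SVP in the gas phase came out 11.4 kcal/mol too low.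

We start from that electronic energy and go through the other kinds in turn. Next we write a barrier in electronic energy with zero-point energy above the minimum at the reactant end of the path at ωB97M-V/def2-TZVP//B3LYP-D3(BJ)/def2-SVP in the gas phase that comes to 47.6 kcal/mol. Enthalpy comes after it, as a barrier in enthalpy above the minimum at the reactant end of the path at ωB97M-V/def2-TZVP//B3LYP-D3(BJ)/def2-SVP in the gas phase that comes to 48.4 kcal/mol. The harmonic treatment then brings us to a barrier in free energy (harmonic, 1 atm) above the minimum at the reactant end of the path at ωB97M-V/def2-TZVP//B3LYP-D3(BJ)/def2-SVP in the gas phase that comes to 46.4 kcal/mol. Treating the low modes after Grimme, we have a barrier in free energy (low modes after Grimme, 1 atm) above the minimum at the reactant end of the path at ωB97M-V/def2-TZVP//B3LYP-D3(BJ)/def2-SVP in the gas phase that comes to 46.9 kcal/mol. The standard state of a free energy names the reference concentration at which each dissolved species is counted. On the molar standard state, the harmonic entry is a barrier in free energy (harmonic, 1 M) above the minimum at the reactant end of the path at ωB97M-V/def2-TZVP//B3LYP-D3(BJ)/def2-SVP in the gas phase that comes to 46.4 kcal/mol. The low-mode entry on that state is a barrier in free energy (low modes after Grimme, 1 M) above the minimum at the reactant end of the path at ωB97M-V/def2-TZVP//B3LYP-D3(BJ)/def2-SVP in the gas phase that comes to 46.9 kcal/mol. Back on the geometry's own level, going from electronic energy to electronic energy with zero-point energy at B3LYP-D3(BJ)/def2-SVP in the gas phase lowers the barrier, counted from the minimum at the reactant end of the path, by 3.8 kcal/mol. On that same level, going from electronic energy to free energy (harmonic, 1 atm) at B3LYP-D3(BJ)/def2-SVP in the gas phase lowers the barrier, counted from the minimum at the reactant end of the path, by 5.0 kcal/mol.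

Now we hold the geometries still and change only the method. With the saddle point and the minima on both sides kept as optimised at B3LYP-D3(BJ)/def2-SVP, the barrier in electronic energy above the minimum at the reactant end of the path in the gas phase comes to 43.3 kcal/mol at B3LYP-D3(BJ)/def2-SVP, 42.0 kcal/mol at B3LYP-D3(BJ)/6-31G(d), 49.7 kcal/mol at M06-2X/6-311+G(d,p), 52.4 kcal/mol at PBE0-D3(BJ)/def2-SVP and 51.4 kcal/mol at ωB97M-V/def2-TZVP. Taking the methods one at a time, in electronic energy in the gas phase, the change from B3LYP-D3(BJ)/def2-SVP to B3LYP-D3(BJ)/6-31G(d)//B3LYP-D3(BJ)/def2-SVP lowers the barrier, counted from the minimum at the reactant end of the path, by 1.3 kcal/mol. For the next one, in electronic energy in the gas phase, the change from B3LYP-D3(BJ)/def2-SVP to M06-2X/6-311+G(d,p)//B3LYP-D3(BJ)/def2-SVP raises the barrier, counted from the minimum at the reactant end of the path, by 6.4 kcal/mol. With the third, in electronic energy in the gas phase, the change from B3LYP-D3(BJ)/def2-SVP to PBE0-D3(BJ)/def2-SVP//B3LYP-D3(BJ)/def2-SVP raises the barrier, counted from the minimum at the reactant end of the path, by 9.1 kcal/mol.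

Two solvents, each with two continuum models, finish the list. First, going from the gas phase to a conductor-like polarizable continuum model of toluene at B3LYP-D3(BJ)/def2-SVP, in electronic energy, raises the barrier, counted from the minimum at the reactant end of the path, by 1.3 kcal/mol. Then, going from the gas phase to the SMD (solvation model based on density) continuum model of toluene at B3LYP-D3(BJ)/def2-SVP, in electronic energy, raises the barrier, counted from the minimum at the reactant end of the path, by 2.3 kcal/mol. Turning to the other solvent, going from the gas phase to a conductor-like polarizable continuum model of acetonitrile at B3LYP-D3(BJ)/def2-SVP, in electronic energy, raises the barrier, counted from the minimum at the reactant end of the path, by 2.3 kcal/mol. Again with the second model, going from the gas phase to the SMD (solvation model based on density) continuum model of acetonitrile at B3LYP-D3(BJ)/def2-SVP, in electronic energy, raises the barrier, counted from the minimum at the reactant end of the path, by 3.4 kcal/mol.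

Where does the step lead? The path ends with a reaction energy of 24.4 kcal/mol in electronic energy between the minima at the two ends of the path at B3LYP-D3(BJ)/def2-SVP in the gas phase. It also shows a reaction energy of 25.8 kcal/mol in electronic energy between the minima at the two ends of the path at ωB97M-V/def2-TZVP//B3LYP-D3(BJ)/def2-SVP in the gas phase. The blind forecast of 6.0 kcal/mol for the reaction energy in electronic energy between the minima at the two ends of the path at ωB97M-V/def2-TZVP//B3LYP-D3(BJ)/def2-SVP in the gas phase came out 19.8 kcal/mol too low.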